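Question: which numbers can all be called the barrier of the cycloaddition `O=[N+]([O-])/[CH:1]=[CH:4]/[CH:2]=[CH2:9].CC(=O)[C:8](C)=[CH2:5]>>CC(=O)[C@:8]1(C)[C@H:1]([N+](=O)[O-])[CH:4]=[CH:2][CH2:9][CH2:5]1`, and how do they differ?

Start from the structures as drawn. In `O=[N+]([O-])/[CH:1]=[CH:4]/[CH:2]=[CH2:9]` a nitro group sits on C1, one end of the chain C1, C4, C2, C9, and C9 is an unsubstituted methylene end. In `CC(=O)[C:8](C)=[CH2:5]` C8 bears a methyl group and an acetyl group, and C5 is a methylene end. C9-C5 forms and C1-C8 forms. C9-C2, C4-C1 and C5-C8 each drop to a single bond, and C2-C4 rises to a double bond. The product `CC(=O)[C@@]1(C)CCC=C[C@H]1[N+](=O)[O-]` is a six-membered carbocycle with the nitro-bearing carbon next to a quaternary carbon. At the transition state the reacting atoms form a ring of six, in the endo arrangement, with the acetyl carbonyl group s-cis to the C5-C8 double bond.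

The forecaster reasoned that the nitro group and the acetyl group both draw electron density away, so that neither partner should donate well to the other. It thought that the bond joining the two substituted carbons would be hard to make, and it expected this to add to the climb. For the reaction energy the forecaster argued that trading two pi bonds for two sigma bonds should release much energy. It expected the substituted neighbouring carbons of the product and the lost conjugation of the nitro group to take some of that back.

Now a convention is needed: unless something else is named, an energy here is an electronic energy at ωB97M-V/def2-TZVP on geometries from B3LYP-D3(BJ)/def2-SVP in the gas phase, and a barrier is counted from the separated molecules. For the bare saddle point the calculation finds a barrier of 15.5 kcal/mol in electronic energy above the separated molecules at ωB97M-V/def2-TZVP//B3LYP-D3(BJ)/def2-SVP in the gas phase. On the height of that climb: the blind forecast of 27.0 kcal/mol for the barrier in electronic energy above the separated molecules at ωB97M-V/def2-TZVP//B3LYP-D3(BJ)/def2-SVP in the gas phase lies 11.5 kcal/mol over the calculated value. The blind forecast of -36.0 kcal/mol for the reaction energy in electronic energy between the separate, relaxed molecules of the two sides at ωB97M-V/def2-TZVP//B3LYP-D3(BJ)/def2-SVP in the gas phase lies 9.1 kcal/mol over the calculated value.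

The other kinds of energy come next, for the same saddle point. As to vibrations, going from electronic energy to electronic energy with zero-point energy at B3LYP-D3(BJ)/def2-SVP in the gas phase raises the barrier, counted from the separated molecules, by 2.0 kcal/mol. The thermal step then leads to a barrier of 16.6 kcal/mol in enthalpy above the separated molecules at ωB97M-V/def2-TZVP//B3LYP-D3(BJ)/def2-SVP in the gas phase. With the harmonic free energy the same point has a barrier of 31.6 kcal/mol in free energy (harmonic, 1 atm) above the separated molecules at ωB97M-V/def2-TZVP//B3LYP-D3(BJ)/def2-SVP in the gas phase. Treating the low modes differently yields a barrier of 31.9 kcal/mol in free energy (low modes after Grimme, 1 atm) above the separated molecules at ωB97M-V/def2-TZVP//B3LYP-D3(BJ)/def2-SVP in the gas phase.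

The standard state of a free energy for dissolved species is a fixed concentration of one mole per litre for every species, in place of a fixed gas pressure. Quoted for that state, the harmonic value becomes a barrier of 29.7 kcal/mol in free energy (harmonic, 1 M) above the separated molecules at ωB97M-V/def2-TZVP//B3LYP-D3(BJ)/def2-SVP in the gas phase, and its counterpart is a barrier of 30.1 kcal/mol in free energy (low modes after Grimme, 1 M) above the separated molecules at ωB97M-V/def2-TZVP//B3LYP-D3(BJ)/def2-SVP in the gas phase.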